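`O=[c:8]1[o:9][n:3][c:2](-[c:1]2cccc(-c3cccc(F)c3)c2)[o:5]1`

Which bonds change in this step, between which labelled atoms, and what barrier does the calculation give for it?

As drawn, an aryl group sits on C2 through C1, and a carbonyl oxygen sits on C8: `O=[c:8]1[o:9][n:3][c:2](-[c:1]2cccc(-c3cccc(F)c3)c2)[o:5]1>>O=[C:8]=[O:9].Fc1cccc(-c2ccc[c:1]([N:3]=[C:2]=[O:5])c2)c1`. As drawn, from left to right, this step is a loss of carbon dioxide from a dioxazolone to an isocyanate (the Lossen type).

The reactant `O=[c:8]1[o:9][n:3][c:2](-[c:1]2cccc(-c3cccc(F)c3)c2)[o:5]1` is built on a five-membered ring that runs from C2 through N3, O9, C8 and O5 back to C2. Each ring carbon has two ring heteroatoms beside it: C2 has N3 and O5, and C8 has O9 and O5. N3 carries no substituent, and neither does O9 or O5. C1 belongs to a benzene ring, and both carbons next to C1 bear hydrogen. A second benzene ring stands meta to C1, and its fluorine stands meta to the bond that joins the two benzene rings.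

Three bonds break and one forms. C1-C2 breaks and C1-N3 forms in the same step, and the aryl group passes from C2 to N3. N3-O9 breaks and C8-O5 breaks, and the ring opens at these two places into two fragments. One fragment holds C8, O9 and the carbonyl oxygen; O9-C8 rises to a double bond, and this fragment is carbon dioxide, `O=C=O`. The other fragment holds C2, N3 and O5; C2-O5 rises to a double bond, and this fragment is the isocyanate `[O:5]=[C:2]=[N:3][c:1]1cccc(-c2cccc(F)c2)c1`, in which N3 now bears the aryl carbon C1 and C2 bears two double bonds.

Geometries from B3LYP-D3(BJ)/def2-SVP; on them electronic energies in the gas phase, barriers from the reactant at its lowest located minimum. 42.3 kcal/mol at B3LYP-D3(BJ)/def2-SVP, 37.8 kcal/mol at B3LYP-D3(BJ)/def2-TZVP: this step's barrier moves by -4.5 kcal/mol between the two. Eight of ten of the 132 steps of its class computed alike show a move between -4.5 kcal/mol and -3.1 kcal/mol, with a median of -3.9 kcal/mol: this step lies at the lower edge of that span. The barrier at B3LYP-D3(BJ)/def2-SVP with the class's median added came within 0.8 kcal/mol of the barrier at B3LYP-D3(BJ)/def2-TZVP in eight of ten or more of these steps: allow for as much on a next step of the class. This step's own sum, 38.4 kcal/mol, misses its barrier at B3LYP-D3(BJ)/def2-TZVP by 0.6 kcal/mol: within the allowance. With the geometries unchanged, a better level, ωB97M-V/def2-TZVP, gives this step a barrier of 45.0 kcal/mol.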